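Made and broken in `COC[CH2:4][CH2:6][S@:1](C)=[O:8]>>COC[CH:4]=[CH2:6].C[S:1][OH:8]`: H4-O8 is the one bond to make, H4-C4 and C6-S1 are the two to break, C4-C6 rises to a double bond, and S1-O8 drops to a single bond. As drawn, from left to right, this step is a sulfoxide syn elimination. Note to self: get the chain straight. The reactant is one open-chain molecule with no ring anywhere. Reading from the left, there is a methyl group on an ether oxygen, then a methylene carbon, then C4, then C6, then S1. C4 is a methylene carbon: it carries H4, a second hydrogen, the methoxymethyl group and C6. C6 is a methylene carbon too, with two hydrogens, C4 and S1. S1 is the stereocentre as drawn: it carries C6, a methyl group and O8, drawn with a double bond. O8 carries nothing else. The reacting atoms sit in one unbroken line: H4 on C4, C4 on C6, C6 on S1, S1 on O8. H4 and O8 stand at the two ends of that line, and no drawn bond joins them in the reactant. No atom has a formal charge drawn on it, and one molecule gives two. One product is methyl allyl ether, with the new double bond C4-C6: C6 is now a terminal methylene, and C4 bears one hydrogen and the methoxymethyl group. The other is methanesulfenic acid, where S1 keeps its methyl group and O8, and O8 now bears the former H4. On geometries from B3LYP-D3(BJ)/def2-SVP throughout: electronic energies in the gas phase, with barriers from the reactant at its lowest located minimum. Between B3LYP/def2-SVP and B3LYP-D3(BJ)/def2-SVP this step's barrier moves by 0.0 kcal/mol: from 25.5 kcal/mol to 25.5 kcal/mol. That move has a median of +0.7 kcal/mol in its class (60 steps computed alike) and runs from -0.4 kcal/mol to +1.4 kcal/mol in eight of ten: this step lies inside that span. A next step of this class computed alike: its barrier at B3LYP/def2-SVP plus the class's median, give or take 1.1 kcal/mol, is what to expect at B3LYP-D3(BJ)/def2-SVP: it held in eight of ten or more of these steps. For this step the sum is 26.2 kcal/mol and the barrier at B3LYP-D3(BJ)/def2-SVP 25.5 kcal/mol: 0.7 kcal/mol apart, within the allowance; with nothing added the two barriers lie 0.0 kcal/mol apart; this step is one of the 60 steps counted. On the same geometries the more reliable ωB97M-V/def2-TZVP gives this step a barrier of 38.0 kcal/mol.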